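At the reactant end of the path no bond has yet changed: the alcohol `OCC(F)F` and the imine `C=NCOC` are both intact. The step is drawn as `FC(F)[CH2:9][OH:6].COC[N:1]=[CH2:7]>>FC(F)[CH:9]=[O:6].COC[NH:1][CH3:7]`. The step drawn here, read from left to right, is an uncatalysed transfer of two hydrogens from an alcohol to an imine. In the alcohol, C9 carries O6, the hydrogen H9 and a difluoromethyl group, and O6 carries H6. In the imine, N1 is doubly bonded to the methylene carbon C7 and also bears a methoxymethyl group. The two sides of the arrow show where each hydrogen goes: H6 passes from O6 to N1, and H9 passes from C9 to C7. Two bonds form, H6-N1 and H9-C7, and two break, O6-H6 and H9-C9. C9-O6 rises to a double bond, and C7-N1 drops to a single bond. The difluoromethyl group and the methoxymethyl group appear unchanged on the right of the arrow. Each hydrogen thus has an old partner and a new one: C9 and C7 for H9, O6 and N1 for H6.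

The bond orders are of Wiberg's kind, in the IAO basis. Unless something else is named, an energy here is an electronic energy at B3LYP-D3(BJ)/def2-SVP in the gas phase and a barrier is counted from the complex of the two partners. The four lengths to follow along the path are those from H9 to its two partners and from H6 to its two partners. The point at 3% of the stretch of the path in which the bonds change has an electronic energy at B3LYP-D3(BJ)/def2-SVP in the gas phase of 15.3 kcal/mol above the complex of the two partners, with 1.92 Å for H9-C7 (bond order 0.05), 1.60 Å for H6-N1 (0.17), 1.11 Å for H9-C9 (0.88), 1.00 Å for O6-H6 (0.70).

Where does the transition state lie? The transition state comes at 47% of the stretch of the path in which the bonds change. How far have the bond changes come at that point? Judged by how far the bond changes have come at the transition state, 50% on average (under 40% early, over 60% late), the transition state is central; the per cent of the stretch says where it lies on the way, which is another measure. Which of the two new bonds has come further there? At the transition state, H9-C7 is less advanced than H6-N1. And which of the two bonds that break? O6-H6 is further along than H9-C9 at the transition state.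

How high is the barrier? The calculation finds a barrier that comes to 30.7 kcal/mol in electronic energy above the complex of the two partners at B3LYP-D3(BJ)/def2-SVP in the gas phase. Beside it the calculation also has a barrier that comes to 38.0 kcal/mol in electronic energy above the complex of the two partners at ωB97M-V/def2-TZVP//B3LYP-D3(BJ)/def2-SVP in the gas phase.

Do the four bonds change together or one after the other? Along the path H9-C7 lags behind H6-N1, and along the path H9-C9 lags behind O6-H6. On the hydrogen H6, H6-N1 is half changed at 39% of the stretch of the path in which the bonds change, and O6-H6 is half changed at 39% of that stretch. On the hydrogen H9, H9-C7 is half changed at 57% of that stretch, and H9-C9 is half changed at 56% of that stretch. The path has a single stage.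

The top of the climb is the place to read the lengths again: H9-C7 and H9-C9 for H9, H6-N1 and O6-H6 for H6. The point at 49% of the stretch of the path in which the bonds change has an electronic energy at B3LYP-D3(BJ)/def2-SVP in the gas phase of 30.7 kcal/mol above the complex of the two partners, with 1.53 Å for H9-C7 (bond order 0.33), 1.10 Å for H6-N1 (0.67), 1.28 Å for H9-C9 (0.58), 1.46 Å for O6-H6 (0.22). The point at 49% of that stretch is not the path's end: its energy stands 25.1 kcal/mol above the minimum at the product end of the path. In the calculation the step carries a 5.6 kcal/mol reaction energy in electronic energy between the minima at the two ends of the path at B3LYP-D3(BJ)/def2-SVP in the gas phase.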